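Bonds made and broken, by label, in `CC(C)O[C:3]1=[C:4](Cl)[CH2:8][N:2]=[N:1][CH2:7]1>>CC(C)O[C:3]([C:4](Cl)=[CH2:8])=[CH2:7].[N:2]#[N:1]`: C8-N2 and C7-N1 break, and no new bond forms between atoms that were unbonded on the left. The step drawn here, read from left to right, is a retro-Diels-Alder loss of dinitrogen from a 3,6-dihydropyridazine to a diene.

The left side is one molecule, a six-membered ring with one carbon-carbon double bond and one nitrogen-nitrogen double bond. C3 and C4 share the carbon-carbon double bond, and N1 and N2 share the nitrogen-nitrogen one. Two methylene carbons link these pairs: C7 joins N1 to C3, and C8 joins N2 to C4. Breaking C8-N2 and C7-N1 opens the ring and releases N1 and N2 as a separate molecule. The right side therefore has two molecules: dinitrogen and an open-chain diene. N1-N2 rises to a triple bond. C8-C4 rises to a double bond, and C3-C7 rises to a double bond. C4-C3 drops to a single bond. The diene's carbon chain reads C7, C3, C4, C8, with a methylene end at C7 and another at C8. C3 and C4 are its two inner carbons. C3 carries an isopropoxy group through its oxygen, and C4 carries a chlorine atom. C7 and C8 each carry two hydrogens and no substituent.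

Energies, geometries and harmonic frequencies alike come from B3LYP-D3(BJ)/def2-SVP, gas phase; both reaction energies are differences between the separate, relaxed molecules of the two sides, product side less reactant side; in this class one molecule becomes two; 298.15 K, every species an ideal gas at 1 atm. The electronic reaction energy of this step, -34.0 kcal/mol, becomes -48.5 kcal/mol in free energy: the correction amounts to -14.5 kcal/mol. By itself the entropy term is -11.8 kcal/mol: each of the two products has translation and rotation of its own, where the one reactant had a single share; the rest of the correction, -2.7 kcal/mol, is zero-point energy and thermal enthalpy. Leaving the class aside and counting all 8,144 computed steps in which one molecule becomes two, none larger than 24 non-hydrogen atoms, the correction has a median of -15.1 kcal/mol, and four in five lie between -17.1 kcal/mol and -13.3 kcal/mol; for a similar step of a class not counted here: take 15.1 kcal/mol off its electronic reaction energy; margin 2.0 kcal/mol. That margin comes from the steps counted, most of which lose a small molecule, and does not hold for every class: many steps that split a molecule take off about 18 kcal/mol. Counting this class alone, 345 steps give a median correction of -14.8 kcal/mol, four in five between -15.4 kcal/mol and -14.1 kcal/mol; this step lies inside that range. The reaction energy in free energy of a further step of this class is estimated by its electronic reaction energy less 14.8 kcal/mol, the margin being 0.7 kcal/mol, that range's farthest reach from its median; both margins are on the correction between the two kinds of energy, neither on the level's own error. Worked on this step, the rule by the count of molecules gives -49.1 kcal/mol; computed: -48.5 kcal/mol; 0.6 kcal/mol apart, inside the count's margin of 2.0 kcal/mol. The class's rule on this step: -34.0 kcal/mol less 14.8 kcal/mol gives -48.8 kcal/mol, 0.3 kcal/mol from the computed -48.5 kcal/mol, inside the class's margin of 0.7 kcal/mol; of the two the class's rule lands nearer. For steps of this kind the more reliable ωB97M-V/def2-TZVP puts the electronic reaction energy about 5 kcal/mol lower than B3LYP-D3(BJ)/def2-SVP does, which would make it about -39 kcal/mol for this step.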